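A: The step as drawn: `C/[N:8]=[CH:2]/[O:6][c:1]1ccc(Br)cn1>>C[N:8]([CH:2]=[O:6])[c:1]1ccc(Br)cn1`. On the left, C1 is a ring carbon next to the ring nitrogen, and a bromine sits further round the ring. C1 carries O6, O6 is bonded to C2, C2 bears one hydrogen and a double bond to N8, and N8 carries a methyl group.

B: Which bonds must change?

A: C1-N8 forms and C1-O6 breaks. C2-N8 drops to a single bond, and O6-C2 rises to a double bond.

A: As drawn, from left to right, this step is a Chapman rearrangement.

B: How high would one expect the climb to be, from the structures alone?

A: The forecaster pictured the lone pair of N8 attacking C1 within the molecule. It expected the ring nitrogen next to C1 to take up the negative charge. The bromine should help a little more. The forecaster thought the bent approach of N8 would cost energy. The barrier should lie below that of an unactivated phenyl migration.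

B: And the energy of the product?

A: The forecaster reasoned that an amide carbonyl would be worth more than an imine plus an aryl ether. It expected a clearly favourable move.

B: Then let us have the calculation.

A: For what comes now, the level is ωB97M-V/def2-TZVP//B3LYP-D3(BJ)/def2-SVP in the gas phase, the energies are given in electronic energy and a barrier is counted from the reactant at its lowest located minimum, unless something else is named. The calculation gives a barrier of 39.2 kcal/mol at ωB97M-V/def2-TZVP//B3LYP-D3(BJ)/def2-SVP in the gas phase, in electronic energy, above the reactant at its lowest located minimum. The blind forecast of 32.0 kcal/mol for the barrier in electronic energy above the reactant at its lowest located minimum at ωB97M-V/def2-TZVP//B3LYP-D3(BJ)/def2-SVP in the gas phase turned out 7.2 kcal/mol too low.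

B: From what other starting point can the count run?

A: The path has a reactant end of its own. The same saddle point also carries a barrier of 39.8 kcal/mol at ωB97M-V/def2-TZVP//B3LYP-D3(BJ)/def2-SVP in the gas phase, in electronic energy, above the minimum at the reactant end of the path.

B: What happens on changing the level and keeping the structures?

A: One set of structures, the saddle point and the minima on both sides as optimised at B3LYP-D3(BJ)/def2-SVP, gives a barrier in electronic energy above the reactant at its lowest located minimum in the gas phase of 39.7 kcal/mol at B3LYP-D3(BJ)/def2-SVP, 43.2 kcal/mol at M06-2X/6-31G(d), 40.1 kcal/mol at ωB97X-D/def2-SVP and 39.2 kcal/mol at ωB97M-V/def2-TZVP.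

B: And measured against the level of the geometry itself?

A: From B3LYP-D3(BJ)/def2-SVP to M06-2X/6-31G(d)//B3LYP-D3(BJ)/def2-SVP the barrier, counted from the reactant at its lowest located minimum, rises by 3.5 kcal/mol; both barriers are in electronic energy in the gas phase. With the other functional, from B3LYP-D3(BJ)/def2-SVP to ωB97X-D/def2-SVP//B3LYP-D3(BJ)/def2-SVP the barrier, counted from the reactant at its lowest located minimum, moves by 0.4 kcal/mol: the two values count as about the same; both barriers are in electronic energy in the gas phase.

B: What do continuum models do to the climb?

A: At B3LYP-D3(BJ)/def2-SVP, in electronic energy, a conductor-like polarizable continuum model of acetonitrile in place of the gas phase lowers the barrier, counted from the reactant at its lowest located minimum, by 2.9 kcal/mol. Beside it, at B3LYP-D3(BJ)/def2-SVP, in electronic energy, the SMD (solvation model based on density) continuum model of acetonitrile in place of the gas phase lowers the barrier, counted from the reactant at its lowest located minimum, by 3.6 kcal/mol.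

B: And the second medium?

A: At B3LYP-D3(BJ)/def2-SVP, in electronic energy, a conductor-like polarizable continuum model of toluene in place of the gas phase lowers the barrier, counted from the reactant at its lowest located minimum, by 1.6 kcal/mol. Next to that, at B3LYP-D3(BJ)/def2-SVP, in electronic energy, the SMD (solvation model based on density) continuum model of toluene in place of the gas phase lowers the barrier, counted from the reactant at its lowest located minimum, by 2.1 kcal/mol.

B: Where does the step lead?

A: The path ends with a -21.1 kcal/mol reaction energy at ωB97M-V/def2-TZVP//B3LYP-D3(BJ)/def2-SVP in the gas phase, in electronic energy, between the minima at the two ends of the path. Its geometry level shows a -25.1 kcal/mol reaction energy at B3LYP-D3(BJ)/def2-SVP in the gas phase, in electronic energy, between the minima at the two ends of the path. The calculation also has a -21.6 kcal/mol reaction energy at ωB97M-V/def2-TZVP//B3LYP-D3(BJ)/def2-SVP in the gas phase, in electronic energy, between the reactant and the product, each at its lowest located minimum. The blind forecast of -17.0 kcal/mol for the reaction energy in electronic energy between the reactant and the product, each at its lowest located minimum at ωB97M-V/def2-TZVP//B3LYP-D3(BJ)/def2-SVP in the gas phase turned out 4.6 kcal/mol too high.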